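The same two molecules, `COC(=O)C[C:3]#[N+:1][S-:5]` and `c1cc([C:6]#[CH:4])co1`, can join in two ways, and the paths part at the question of which alkyne carbon meets which end of the sulfur-bearing molecule. In the sulfur-bearing molecule, a methylene group carrying the methyl ester stands on C3, C3 is triply bonded to N1, and N1 is bonded to the terminal sulfur S5. The formal charges are positive on N1 and negative on S5. In the alkyne, the furan ring stands on C6, C6 is triply bonded to C4, and C4 carries a hydrogen. Two new bonds form on each path, and the reacting atoms are the same on both; the pairing is what differs. On the substituted carbon at sulfur path, C3-C4 forms and S5-C6 forms, giving `COC(=O)C[c:3]1[cH:4][c:6](-c2ccoc2)[s:5][n:1]1`, with the furan ring on the carbon bonded to sulfur. On the substituted carbon at carbon path, C3-C6 forms and S5-C4 forms, giving `COC(=O)C[c:3]1[n:1][s:5][cH:4][c:6]1-c1ccoc1`, with the furan ring on the carbon bonded to C3. Each product contains a five-membered ring in which nitrogen and sulfur are bonded to each other. C3-N1 and C4-C6, both drawn as triple bonds in the starting molecules, lie inside that ring on both paths.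

This fork leaves several questions open. How far has each new bond come at each transition state? Are the two new bonds of a path equally far along? Which pairing has the lower barrier, and by how much? Do the two products differ in reaction energy?

Throughout this account, the bond orders are of Wiberg's kind, in the IAO basis, at B3LYP-D3(BJ)/def2-SVP. Take the pairing of C3 with C4 and of S5 with C6. For this pairing, C3-C4 stands at 19% of its change in bond order at the transition state of the substituted carbon at sulfur path, and S5-C6 stands at 15% of its change in bond order. The other pairing puts the furan-bearing C6 on C3 and the hydrogen-bearing C4 on S5. Here, C3-C6 stands at 18% of its change in bond order at the transition state of the substituted carbon at carbon path, and S5-C4 stands at 22% of its change in bond order. Set against each other, S5-C4 and C3-C6 are about equally far along at the transition state of the substituted carbon at carbon path. A further question is where the two saddle points stand on the way from the starting molecules to the products. In the calculation, the transition state is early in both paths.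

Heights come next, and both paths start from the same pair of molecules. What follows is electronic energy at ωB97M-V/def2-TZVP on geometries from B3LYP-D3(BJ)/def2-SVP in the gas phase wherever nothing else is named, with each barrier counted from the separated molecules. Between the two pairings, going from the substituted carbon at sulfur path to the substituted carbon at carbon path lowers the barrier in electronic energy above the separated molecules at ωB97M-V/def2-TZVP//B3LYP-D3(BJ)/def2-SVP in the gas phase by 1.6 kcal/mol, from 10.6 kcal/mol to 9.0 kcal/mol. With both heights in place, the substituted carbon at carbon path is favoured over the substituted carbon at sulfur path, of the paths computed.

Do the saddle points differ in how far the forming bonds have come on average, and in how evenly they have come? The two paths are about the same in the mean share of their change in bond order that the two forming bonds have made and the synchronicity, all at the transition state. What separates the two structures is the pairing itself: the furan-bearing C6 faces S5 on one path and C3 on the other.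

The products differ in the place of the furan ring on the new ring. For these two products, the reaction energy in electronic energy between the separate, relaxed molecules of the two sides at ωB97M-V/def2-TZVP//B3LYP-D3(BJ)/def2-SVP in the gas phase on the substituted carbon at sulfur path, -88.9 kcal/mol, and that on the substituted carbon at carbon path, -89.5 kcal/mol, are about the same. A last look goes to the barriers from the method that supplied the geometries: the barrier in electronic energy above the separated molecules at B3LYP-D3(BJ)/def2-SVP in the gas phase on the substituted carbon at sulfur path, 5.2 kcal/mol, and that on the substituted carbon at carbon path, 4.6 kcal/mol, are about the same.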